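The ring in which the bonds change holds four atoms at the saddle point, and they come from this reaction as drawn: `O[C:9](O)=[O:7].C[C:4](C)=[CH2:5]>>C[C:4]1(C)[C:9](O)(O)[O:7][CH2:5]1`. Sorted by what happens to the bonds, this step stands with steps that start from two molecules, from a public data set, recomputed at one level, in which likewise a carbon-carbon bond forms, a carbon-oxygen bond forms, a carbon-carbon double bond becomes a single bond and a carbon-oxygen double bond becomes a single bond. Of a structure only the changing bonds, and which of them have an atom in common, decide on membership; 10 non-hydrogen atoms is the largest member's size.

One molecule is carbonic acid, `[O:7]=[C:9](O)O`: its central carbon C9 carries two hydroxyl groups and a double bond to O7. The other is isobutene, `[CH2:5]=[C:4](C)C`: C4 carries two methyl groups and a double bond to C5, and C5 is a methylene end with two hydrogens. Each molecule brings one double bond to the reaction. C4 and C5 come from the alkene, C9 and O7 from the acid. Two bonds form, both between the molecules: C4-C9 forms between the methyl-bearing alkene carbon and the acid carbon, and C5-O7 forms between the methylene end and the doubly bound oxygen. C4-C5 drops to a single bond, and C9-O7 drops to a single bond. The product, `C[C:4]1(C)[CH2:5][O:7][C:9]1(O)O`, has a new ring closed by those two bonds: C4 is now a quaternary carbon, C9 bears its two hydroxyl groups beside the ring oxygen O7, and C5 is a ring methylene bound to O7.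

In this class two molecules meet at the saddle point; level, geometries and harmonic frequencies: B3LYP-D3(BJ)/def2-SVP, gas phase; both barriers count from the separated molecules. No vibration is ever at rest; what all of them keep at absolute zero is the zero-point energy, and its change enters the barrier. For this step the calculation gives 63.4 kcal/mol in electronic energy and 63.3 kcal/mol with zero-point energy: its correction is -0.1 kcal/mol. Four in five of 181 counted steps of the class show a correction from +0.1 kcal/mol to +2.0 kcal/mol, median +1.0 kcal/mol; this step's correction lies under that range. An estimate for a further step of the class: its electronic barrier and 1.0 kcal/mol on top, give or take 1.0 kcal/mol; at least four counted steps in five bear that out. Applied here the rule yields 64.4 kcal/mol, the calculation 63.3 kcal/mol; that leaves 1.1 kcal/mol, which is outside the margin.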